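How high is the barrier of the step `CC(=O)O[B:7](OC(C)=O)[C@@H:2]1[CH:6]=[CH:8][CH:9]=[CH:5]1>>CC(=O)O[B:7](OC(C)=O)[C@H:6]1[CH:2]=[CH:5][CH:9]=[CH:8]1`, how long are the two bonds to boron at its transition state, and where on the path does that transition state stand?

The forecaster pictured a transition state in which boron would bridge C2 and C6 and be partly bonded to both.

The drawing gives the frame for that picture. B7 has three bonds, two to oxygen atoms of acetoxy groups and one to a carbon of a five-membered ring, whose atoms run C2, C6, C8, C9, C5. In the reactant, boron stands on C2, and the double bonds are C6-C8 and C9-C5. In the product, boron stands on C6, the neighbour of C2, and the double bonds are C2-C5 and C8-C9. So B7-C2 breaks and B7-C6 forms, while C2-C5 and C8-C9 each rise to a double bond and C6-C8 and C9-C5 each drop to a single bond.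

As drawn, from left to right, this step is a [1,5]-sigmatropic shift of a boryl group around a cyclopentadiene ring.

The molecules on the two sides of this step are the same, though atoms have changed places: the step is degenerate.

The forecaster reasoned that reactant and product would be identical in energy. It concluded that the transition state should lie at the midpoint of the path and so be central. The forecaster argued that the empty p orbital on boron should accept electron density from the ring and make the bridged geometry accessible. It judged that this should keep the barrier below that of a carbon migration. The forecaster reasoned that the oxygen lone pairs would donate into the same orbital. It expected this to lower the Lewis acidity of boron and to weaken the bonding to the ring at the bridge. The barrier should then exceed that of a simple dialkylboryl group and still belong to a facile thermal process. The forecaster assumed that a normal single bond from boron to a ring carbon would be stretched at the bridge. It expected the two partial bonds to be equal.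

The optimised structures can now speak, beginning with the energy. What follows is electronic energy at M06-2X/def2-TZVP on geometries from B3LYP-D3(BJ)/def2-SVP in the gas phase wherever nothing else is named, with each barrier counted from the minimum at the reactant end of the path. The calculation gives a 7.6 kcal/mol barrier in electronic energy above the minimum at the reactant end of the path at M06-2X/def2-TZVP//B3LYP-D3(BJ)/def2-SVP in the gas phase. The blind forecast of 17.0 kcal/mol for the barrier in electronic energy above the minimum at the reactant end of the path at M06-2X/def2-TZVP//B3LYP-D3(BJ)/def2-SVP in the gas phase was 9.4 kcal/mol too high. The path runs in one stage.

Next come the two bonds to boron, one at a time, beginning with the bond that breaks. The optimised structures have B7-C2 at 1.58 Å at the reactant end of the path and B7-C2 at 1.78 Å at the transition state. The forecast of 1.85 Å for B7-C2 was 0.07 Å too long, which counts as a hit. For the bond that forms, the computed geometries have B7-C6 at 1.58 Å at the product end of the path and B7-C6 at 1.73 Å at the transition state. The forecast of 1.85 Å for B7-C6 was 0.12 Å too long, which counts as a hit. B7-C6 at the transition state, 1.73 Å, is shorter than B7-C2, 1.78 Å.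

Bond orders give a second view of the same saddle point, and the ring belongs to that view too. Charges are IAO charges and bond orders are Wiberg bond orders in the IAO basis, at B3LYP-D3(BJ)/def2-SVP. The two bonds to boron show a B7-C6 bond order of 0.56 at the transition state and a B7-C2 bond order of 0.51. Among the ring bonds, one pair shows a C2-C5 bond order of 1.31 and a C8-C9 bond order of 1.47. The other pair shows a C6-C8 bond order of 1.26 and a C9-C5 bond order of 1.43.

The charges on the three atoms at the centre of the shift come next. Boron bears a charge of 0.55 e on B7 at the reactant end of the path and a charge of 0.52 e on B7 at the transition state. The carbon that gives up boron bears a charge of -0.27 e on C2 at the reactant end of the path and a charge of -0.21 e on C2 at the transition state. The carbon that takes boron up bears a charge of -0.14 e on C6 at the reactant end of the path and a charge of -0.22 e on C6 at the transition state.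

The last question is how far the bonds have come. B7-C6 has covered 59% of the way to its product bond order. B7-C2 has covered 47% of the way to its product bond order. On average the two forming and breaking bonds stand at 53% of their change in bond order. As to where the transition state stands on the path, the blind forecast that the transition state would be central holds: the saddle point is central.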